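Look at the groups around the reacting atoms in `C[C:8](=[CH2:9])[CH-:2][N+:6]#[C:7]c1ccccc1>>C[C:8]1=[CH:2][N:6]=[C:7](c2ccccc2)[CH2:9]1`: C7 carries a phenyl group, and C8, next to the terminal methylene carbon C9, carries a methyl group. As drawn, from left to right, this step is a 1,5-electrocyclisation of a C-vinyl nitrile ylide.

What is the molecule on the left? It is an open chain, with C9 at one end and C7 at the other, and the phenyl group attached beyond C7. Where do the formal charges stand? You find a negative charge on C2, which carries one hydrogen, and a positive charge on N6. And the molecule on the right? It is a five-membered ring with one nitrogen atom and no formal charges. Count the molecules and you get one on each side, built from the same atoms. Now ask which bond is new. C7-C9 forms, and it closes the ring by joining the carbon that bears the phenyl group to the methylene carbon. Which bonds are gone? None: the drawing shows one new bond and no broken one. What you do see is a shift in how the remaining bonds are drawn. C2-C8 rises to a double bond. C8-C9 drops to a single bond. C7-N6, drawn as a triple bond on the left, is drawn as a double bond on the right.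

Energies, geometries and harmonic frequencies alike come from B3LYP-D3(BJ)/def2-SVP, gas phase; both reaction energies are differences between the reactant and the product, each at its lowest located minimum, product side less reactant side; the class is one in which one molecule becomes another. This step has an electronic reaction energy of -42.4 kcal/mol; with zero-point energy it stands at -40.6 kcal/mol: a correction of +1.8 kcal/mol. Zero-point energy is what vibrations hold even at absolute zero; no molecule is gained or lost here, so the correction reflects stiffer or softer vibrations, not more or fewer of them. Over all 14,077 computed steps in which one molecule becomes another, whatever their class, none larger than 26 non-hydrogen atoms, around a median of 0.0 kcal/mol, four in five of the corrections lie from -0.9 kcal/mol to +1.8 kcal/mol; without a class to go by, the estimate is the electronic reaction energy itself, give or take 1.8 kcal/mol. Within the class, over 99 counted steps, the correction has its median at +1.9 kcal/mol; +1.6 kcal/mol to +2.1 kcal/mol holds four of five; the step told here stands inside that range. The reaction energy with zero-point energy of a further step of this class is estimated by its electronic reaction energy plus 1.9 kcal/mol, the margin being 0.3 kcal/mol (how far that range reaches from its median); a margin here is on the correction alone, not on the reaction energy's own accuracy. Here the rule by the count of molecules leaves -42.4 kcal/mol as it stands, and the calculation gives -40.6 kcal/mol: a gap of 1.8 kcal/mol, inside that rule's margin of 1.8 kcal/mol. By the class's rule the estimate is -42.4 kcal/mol plus 1.9 kcal/mol, or -40.5 kcal/mol: a gap of 0.1 kcal/mol to the computed -40.6 kcal/mol, inside that rule's margin of 0.3 kcal/mol; here the class's rule comes nearer. This step's electronic reaction energy is better taken from ωB97M-V/def2-TZVP, which on the same geometries gives -50.0 kcal/mol.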